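Bonds to make and break, by label, on this drawing: `Cc1ccc([C:8](/[CH:6]=[CH:9]\[CH:5]=[CH2:7])=[O:4])cc1>>Cc1ccc([C:8]2=[CH:6][CH:9]=[CH:5][CH2:7][O:4]2)cc1`. As drawn, from left to right, this step is a 6 pi electrocyclic ring closure.

C7-O4 forms, and it is the one new bond on the product side; no pair of atoms bonded on the left comes apart on the right. Along the chain, C8-O4 drops to a single bond, C6-C8 rises to a double bond, C9-C6 drops to a single bond, C5-C9 rises to a double bond, and C7-C5 drops to a single bond.

Left side: an open-chain ketone. C8 is the carbonyl carbon, with O4 as its oxygen, and it carries a para-tolyl group plus the chain of C6, C9, C5 and C7. The double bond C9-C6 is drawn cis, with C8 and C5 on the same side of it. C7 is a terminal methylene carbon with two hydrogens; C6, C9 and C5 carry one hydrogen each.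

Right side: a pyran, a six-membered ring of five carbons and one oxygen. O4 is the ring oxygen, bonded to C7 and C8. C7 is the ring methylene, and C8 is the ring carbon bearing the para-tolyl group.

By reaction energy is meant the difference between the reactant and the product, each at its lowest located minimum; electronic energies in the gas phase are used throughout; only the level of the energy changes: the geometries are those of B3LYP-D3(BJ)/def2-SVP. At B3LYP-D3(BJ)/def2-SVP this step's reaction energy is -0.4 kcal/mol; at B3LYP-D3(BJ)/def2-TZVP it is 1.5 kcal/mol: a shift of +1.9 kcal/mol; so the reaction energy changes sign with the level. Among the 178 steps counted for this class, the shift has a median of +2.9 kcal/mol, eight of ten from +2.0 kcal/mol to +3.5 kcal/mol; among those counted, this step lies under that span. For a further step of this class, add 2.9 kcal/mol to its reaction energy at B3LYP-D3(BJ)/def2-SVP to estimate the one at B3LYP-D3(BJ)/def2-TZVP; the margin is 0.9 kcal/mol, as far as that span reaches from the median; that margin is on the change of level alone. On this step: -0.4 kcal/mol plus 2.9 kcal/mol gives 2.5 kcal/mol; at B3LYP-D3(BJ)/def2-TZVP the calculation gives 1.5 kcal/mol, a gap of 1.0 kcal/mol, outside the margin. For steps of this kind the more reliable ωB97M-V/def2-TZVP puts the reaction energy about 5 kcal/mol lower than B3LYP-D3(BJ)/def2-TZVP does, which would make it about -4 kcal/mol for this step. In electronic energy the step is therefore downhill, not uphill.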